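Which bonds change in the step `N#CC[N:7]=[N+:2]=[N-:6].CS[C:1]#[CH:4]>>CS[c:1]1[n:7](CC#N)[n:2][n:6][cH:4]1`, between which atoms, and how high is its barrier?

The step drawn here, read from left to right, is a 1,3-dipolar cycloaddition of an azide to an alkyne.

Two bonds have to be made, N7-C1 and N6-C4, and none has to be broken outright. The three bonds N7-N2, N2-N6 and C1-C4 stay as connections, with their bond order going down. One molecule holds a chain of three nitrogens. N7 is the nitrogen at the substituted end of that chain and carries a methylene group, and the methylene group carries a cyano group. N2 is the central nitrogen, drawn with a formal positive charge. N6 is the bare end of the chain, drawn with a formal negative charge. N7-N2 and N2-N6 are drawn as double bonds. The other molecule has C1-C4 drawn as a triple bond. C1 carries a sulfur atom, which in turn bears a methyl group, and C4 carries one hydrogen. The substituted end of the chain, N7, therefore meets the carbon that holds sulfur, and the bare end, N6, meets the carbon that holds hydrogen. The cyano group and the methyl group take no part in the bonds that change. At the saddle point the reacting atoms form a ring of five atoms.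

The product has a new five-membered ring of three nitrogens and two carbons, closed by N7-C1 and N6-C4. In it N7 bears the methylene group with its cyano group, C1 bears the sulfur with its methyl group, and C4 bears its hydrogen. The ring is drawn with no formal charges.

Geometries from B3LYP-D3(BJ)/def2-SVP; on them electronic energies in the gas phase, barriers from the separated molecules. At M06-2X/def2-TZVP this step's barrier is 20.0 kcal/mol, at ωB97M-V/def2-TZVP 17.5 kcal/mol: a move by -2.5 kcal/mol. Eight of ten of the 125 steps of its class computed alike show a move between -3.2 kcal/mol and -2.3 kcal/mol, with a median of -2.7 kcal/mol: this step lies inside that span. Add the class's median to a barrier at M06-2X/def2-TZVP: in eight of ten or more of these steps the sum lay within 0.5 kcal/mol of the barrier at ωB97M-V/def2-TZVP; on a next step of the class allow for as much. Tried on this step: 17.3 kcal/mol expected, 17.5 kcal/mol found at ωB97M-V/def2-TZVP: off by 0.2 kcal/mol, inside the allowance.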